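`FC(F)(F)[C:4]#[N+:1][S-:5].C[CH:9]=[O:6]`

A trifluoromethyl group sits on C4 of one molecule, and a methyl group and a hydrogen sit on C9 of the other, in the reaction as drawn: `FC(F)(F)[C:4]#[N+:1][S-:5].C[CH:9]=[O:6]>>C[C@@H:9]1[S:5][N:1]=[C:4](C(F)(F)F)[O:6]1`

The step drawn here, read from left to right, is a 1,3-dipolar cycloaddition of a nitrile sulfide to a carbonyl group.

What does each molecule bring? One reactant, `FC(F)(F)[C:4]#[N+:1][S-:5]`, has a chain of three atoms: C4, N1 and S5. C4 is joined to N1 by a triple bond. N1 carries a formal positive charge, and S5, at the end of the chain, carries a formal negative charge and bears no further group. The trifluoromethyl group, a carbon with three fluorines, is the one substituent on the chain, and it stands on C4.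

The other reactant, `C[CH:9]=[O:6]`, is acetaldehyde. C9 is joined to O6 by a double bond, and O6 bears nothing further. This molecule carries no formal charge.

Which way round do the two molecules join? The carbon end of the chain meets the oxygen of the carbonyl group, and the sulfur end meets its carbon. Two bonds form between the molecules: C4-O6 and S5-C9.

What happens to the bonds already there? None of the drawn bonds breaks. C4-N1, a triple bond as drawn, drops to a double bond. O6-C9 drops to a single bond.

What is new in the product? `C[C@H:9]1[O:6][C:4](C(F)(F)F)=[N:1][S:5]1` holds a five-membered ring of C9, S5, N1, C4 and O6. C4 now bears the trifluoromethyl group, O6 and a double bond to N1. C9 now bears the methyl group, a hydrogen, O6 and S5, and it is a stereocentre, drawn with one configuration. The formal charges of N1 and S5 are gone.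

B3LYP-D3(BJ)/def2-SVP, gas phase, for energies, geometries and harmonic frequencies alike; in this class two molecules meet at the saddle point, and both barriers count from the separated molecules. Added here is the change in zero-point energy, the energy that a molecule's vibrations keep even at absolute zero. This reaction's barrier: 2.0 kcal/mol in electronic energy, 3.4 kcal/mol with zero-point energy; the correction is +1.4 kcal/mol. Four in five of 42 counted reactions of the class show a correction from +0.9 kcal/mol to +1.8 kcal/mol, median +1.2 kcal/mol. What to try on a further reaction of the class: add 1.2 kcal/mol, allow a margin of 0.6 kcal/mol; at least four cases in five stayed inside that. For this reaction the sum is 3.2 kcal/mol, the computed barrier 3.4 kcal/mol: a gap of 0.2 kcal/mol, inside the margin.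

How often such an estimate holds was counted on some computed cases of the class; for further cases it may hold less often.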